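The bonds that form and break belong to this step: `[Pd+:6]<-1<-2(<-[CH2:4]=[CH:1]1C(=O)OC)([c:2]1c(cccc1)/N=C1\SCC(C)(CN1C(=S)SC)C)<-[P:3](C)(C)c1ccccc1[P:5]2(C)C>>[Pd+:6]<-1<-2([C@H:1]([CH2:4][c:2]31c(/N=C1\SCC(C)(CN1C(SC)=S)C)cccc3)C(OC)=O)<-[P:3](c1c(cccc1)[P:5]2(C)C)(C)C`. As drawn, C2-C4 forms, Pd6-C4 breaks and Pd6-C2 loosens. The step is the shift of an aryl carbon from cationic palladium to a bound alkene. The carbon C2 belongs to a benzene ring, and the neighbouring ring carbon carries an imine nitrogen. The imine carbon sits in a saturated ring with a sulfur atom, a ring nitrogen and a carbon bearing a pair of methyl groups, and the ring nitrogen carries a thiocarbonyl carbon with a methylthio group. A neural network potential named OrbMol v2 supplied energies and structures. The ligands on Pd6 at the start include bis(dimethylphosphino)benzene. P3 and P5 sit on neighbouring carbons of one benzene ring and share Pd6 as a chelate. The alkene C1-C4 is held side-on by Pd6, with a methyl ester on C1 and a terminal methylene at C4. The system is a cation with one charge, computed without a counterion.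

The drawing leaves several matters open. How are the ligands arranged around Pd6? On Pd6, C2 lies opposite P3 at the start and C1 opposite P5 at the end, and no rearranged form was computed. How does the alkene sit at the start? At the start the alkene already lies in the plane of the other ligands, and the cost of turning it from an upright form is not counted. What becomes of C2 once it has joined C4? C2 stays on Pd6 at the end in a looser hold, drawn as an arrow. In the end form, C1 carries a hydrogen, the ester, C4 and Pd6, and C4 is a methylene bridge to the benzene ring.

The shape at the three points begins with the joining carbons. C2-C4 passes from 2.62 Å through 2.04 Å in the transition state to 1.53 Å. The hold of the metal on the carbons follows. Pd6-C2 is 2.07 Å before the step and 2.13 Å in the transition state. Before the step Pd6-C4 is 2.30 Å, at the saddle point 2.32 Å, after the step 2.65 Å. At the transition state Pd6-C1 is 2.14 Å, after the step 2.08 Å. Within the former alkene, C1-C4 comes to 1.42 Å at the saddle point, against 1.36 Å before the step and 1.52 Å after the step. The chelate completes the picture. Pd6-P3 is 2.34 Å before the step, 2.28 Å at the saddle and 2.23 Å after the step. Pd6-P5 moves from 2.26 Å before the step to 2.28 Å at the saddle point and to 2.35 Å after the step. Before the step the angle P3-Pd6-P5 is 85°, at the transition state 85°, after the step 86°.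

The energies come last. OrbMol v2 was fitted to ωB97M-V/def2-TZVPD, and a small network trained at this level on similar steps corrected its electronic energies. Zero-point energy is left out of the electronic energies. Energies are gas-phase electronic energy, measured from the starting minimum. The path crosses a saddle point 6.2 kcal/mol above the start. The barrier is that of one initial conformer. The step ends 15.6 kcal/mol below its start.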